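For the step `C[N-:3][N+:5]#[C:4]C(F)(F)F.CC[C:2](C)=[CH2:9]>>CC[C@:2]1(C)[N:3](C)[N:5]=[C:4](C(F)(F)F)[CH2:9]1`, which bonds have to be made and broken, what barrier does the calculation give, and what is to be allowed for on a next step of the same class? The step drawn here, read from left to right, is a 1,3-dipolar cycloaddition of a nitrile imine to an alkene.

Two bonds have to be made, C4-C9 and N3-C2. No bond breaks outright. C4-N5, drawn as a triple bond in the reactant, drops to a double bond, and C9-C2 drops to a single bond. N3 and N5 are joined by a bond drawn single on both sides of the arrow.

The nitrile imine `C[N-:3][N+:5]#[C:4]C(F)(F)F` brings three reacting atoms in a row. N3 carries the formal negative charge and a methyl group. N5, in the middle, carries the formal positive charge and has no substituent. C4, at the far end, carries a trifluoromethyl group. The alkene `[CH2:9]=[C:2](C)CC` brings two reacting atoms: C9 is its methylene end, with two hydrogens, and C2 is its disubstituted end, with a methyl group and an ethyl group. As drawn, the carbon end of the nitrile imine, C4, joins the methylene end C9, and the nitrogen end N3 joins the disubstituted carbon C2. At the saddle point the reacting atoms form a ring of five atoms.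

The product `CC[C@@:2]1(C)[CH2:9][C:4](C(F)(F)F)=[N:5][N:3]1C` is neutral, with no formal charges left. Its new ring holds two nitrogens and three carbons, and C2 is now a stereocentre bearing methyl, ethyl, N3 and C9.

Gas phase, electronic energies, barriers from the complex of the two partners; the geometries come from B3LYP-D3(BJ)/def2-SVP. Counted from the separated molecules this step's barrier at M06-2X/def2-TZVP is 8.9 kcal/mol: the two first bind to a complex 3.2 kcal/mol below them, and it is from that complex that the climb to the saddle point starts; so the barriers here count from it. This step's barrier reads 12.1 kcal/mol at M06-2X/def2-TZVP and 10.8 kcal/mol at ωB97M-V/def2-TZVP, a move by -1.3 kcal/mol. Its class, 285 steps computed alike, has a median of -1.0 kcal/mol for that change, with eight of ten from -1.4 kcal/mol to -0.5 kcal/mol: this step lies inside that span. In eight of ten or more of these steps the class's median, added to the barrier at M06-2X/def2-TZVP, gave the barrier at ωB97M-V/def2-TZVP to within 0.5 kcal/mol: on a next step of the class computed alike allow for that much. On this step itself 12.1 kcal/mol with the median added gives 11.1 kcal/mol, 0.3 kcal/mol from the 10.8 kcal/mol at ωB97M-V/def2-TZVP: within that allowance; without the median added the miss is 1.3 kcal/mol; this step is itself among the 285 steps counted.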